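The forecaster saw the structures, the bonds that change, the level, the medium and the question put to it; it saw no number of the calculation. The step as drawn is `CC(=O)OC[n:2]1[n:6][cH:5][n:7][n:9]1>>CC(=O)OC[N-:2][N+:6]#[CH:5].[N:7]#[N:9]`. The step drawn here, read from left to right, is a loss of dinitrogen from a 2-substituted tetrazole to a nitrile imine.

The five-membered ring of the reactant runs N2, N6, C5, N7, N9 and back to N2. Counting its atoms gives four nitrogens and one carbon, and C5 bears the ring's only hydrogen. N2 carries the side chain, a methylene carbon bound to the oxygen of an ester group. The ester group stands alike on both sides of the drawing. Two ring bonds break, C5-N7 and N2-N9. N7 and N9 leave as dinitrogen, while N2, N6 and C5 stay behind as a chain of three atoms. That chain is drawn with a minus charge on N2, a plus charge on N6 and a triple bond from N6 to C5.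

From these structures the forecaster reasoned that the barrier would come from giving up the ring and creating a high-energy dipole. It pictured the products as an electron-poor dipole plus a very stable small molecule. The forecaster judged the acetoxymethyl group a spectator with only a mild inductive pull. It expected a barrier close to that of a simple alkyl-substituted tetrazole. The forecaster concluded that the step should be strongly endothermic on the electronic surface. The transition state should then lie late, with both breaking bonds already long and the dinitrogen fragment nearly formed. For the lengths, the forecaster mistook C5-N7 for the weaker ring bond in this direction of cleavage, though a nitrogen-nitrogen bond such as N2-N9 is normally the weaker. It expected C5-N7 to be the more stretched of the two. The forecaster argued that an electron-poor N2 would keep partial bonding to N9 until the dinitrogen triple bond had developed. N2-N9 was thus expected to stand somewhat shorter than C5-N7 but clearly broken.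

The calculation takes up these questions in turn, the energy of the step first. For the energies, the setting, unless another is named: electronic energy, ωB97X-D/def2-SVP//B3LYP-D3(BJ)/def2-SVP, the gas phase, with a barrier measured from the reactant at its lowest located minimum. Between the two sides of the drawn step lies a reaction energy of 30.1 kcal/mol between the separate, relaxed molecules of the two sides, in electronic energy at ωB97X-D/def2-SVP//B3LYP-D3(BJ)/def2-SVP in the gas phase. How high is the saddle point? On the geometries optimised at B3LYP-D3(BJ)/def2-SVP, the saddle point's and those of the minima on both sides, the barrier in electronic energy above the reactant at its lowest located minimum in the gas phase comes to 42.1 kcal/mol at B3LYP-D3(BJ)/def2-SVP, 41.6 kcal/mol at B3LYP/6-31G(d), 41.1 kcal/mol at B3LYP-D3(BJ)/6-31G(d), 49.0 kcal/mol at ωB97X-D/def2-TZVP and 52.5 kcal/mol at ωB97X-D/def2-SVP. The blind forecast of 42.0 kcal/mol for the barrier in electronic energy above the reactant at its lowest located minimum at ωB97X-D/def2-SVP//B3LYP-D3(BJ)/def2-SVP in the gas phase lies 10.5 kcal/mol under the calculated value.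

Does the medium alter the climb? Going from the gas phase to a conductor-like polarizable continuum model of acetonitrile at B3LYP-D3(BJ)/def2-SVP, in electronic energy, raises the barrier, counted from the reactant at its lowest located minimum, by 2.3 kcal/mol. In a second treatment of the same solvent, going from the gas phase to the SMD (solvation model based on density) continuum model of acetonitrile at B3LYP-D3(BJ)/def2-SVP, in electronic energy, raises the barrier, counted from the reactant at its lowest located minimum, by 4.1 kcal/mol.

How does the ring come apart? The path runs in one stage. The intact ring has a C5-N7 distance of 1.36 Å at the reactant end of the path and an N2-N9 distance of 1.33 Å. The carbon-nitrogen bond reaches a C5-N7 distance of 1.81 Å at the transition state, and the forecast of 2.15 Å for C5-N7 is 0.34 Å longer than the calculated value. The nitrogen-nitrogen bond reaches an N2-N9 distance of 2.18 Å, and the forecast of 1.95 Å for N2-N9 is 0.23 Å shorter than the calculated value.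

Distances are one measure of the change, and bond orders are another. For these, by bond order is meant the Wiberg bond order in the IAO basis, by charge the IAO charge, at B3LYP-D3(BJ)/def2-SVP. The two breaking bonds show a bond order of 0.52 for C5-N7 at the transition state and a bond order of 0.32 for N2-N9. Within the two fragments the structure has a bond order of 1.97 for C5-N6 and a bond order of 2.54 for N9-N7. The departing pair of atoms can be followed by charge as well. N7 carries a charge of -0.20 e on N7 at the reactant end of the path and a charge of -0.05 e on N7 at the transition state. Its partner N9 carries a charge of -0.09 e on N9 at the reactant end of the path and a charge of -0.04 e on N9 at the transition state.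

How far along the path does the saddle point stand? Here C5-N7 stands at 62% of its change in bond order, and N2-N9 stands at 75% of its change in bond order. On average the two breaking bonds stand at 69% of their change in bond order. The structure has a synchronicity of 0.90 at the transition state. The blind forecast that the transition state would be late holds: this is a late transition state. With the geometries unchanged, a better level, ωB97M-V/def2-TZVP, gives this step a reaction energy of +22.8 kcal/mol. ωB97M-V/def2-TZVP also gives this step a barrier of 48.3 kcal/mol, though there it is not clearly the better level.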